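Student: How much does the barrier of `C/C(=[C-:8]\N)[N@H+:5](N)[CH:2](C)C>>C/C(=[C:8](\N)[CH:2](C)C)[NH:5]N` differ between two kinds of calculation, and what should I allow for on a next step of its kind?

Tutor: Two bonds have to change: C2-C8 has to be made and C2-N5 has to be broken. A carbon-carbon bond forms and a carbon-nitrogen bond breaks: this pattern the step shares with the other members of its class, steps that start from one molecule, all from a public data set, all recomputed alike. Of a structure only the changing bonds, and which of them have an atom in common, decide on membership; 10 non-hydrogen atoms is the largest member's size.

Now the drawing. The reactant is a single open-chain molecule with two formal charges, a negative one on C8 and a positive one on N5. C8 carries an amino group and a double bond to an unlabelled carbon. That unlabelled carbon bears a methyl group and N5, which places C8 and N5 one atom apart. N5 has four bonds: to the unlabelled carbon, to a hydrogen, to a second nitrogen that is an amino group, and to C2. C2 is the central carbon of an isopropyl group, with one hydrogen and two methyl groups. The isopropyl group is the unit that changes partner, from N5 to C8. In the product, C8 bears the isopropyl group through the new C2-C8 bond, alongside its amino group, and N5 is a neutral nitrogen with three bonds; the formal charges are gone.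

The geometries come from B3LYP-D3(BJ)/def2-SVP; the barriers, electronic energies in the gas phase, count from the minimum at the reactant end of the path. This step's barrier is 36.7 kcal/mol at B3LYP/def2-SVP and 37.6 kcal/mol at B3LYP-D3(BJ)/def2-SVP: it moves by +0.9 kcal/mol. In its class, 155 steps computed alike, the same change comes to +0.3 kcal/mol in the median and to between -0.3 kcal/mol and +0.8 kcal/mol in eight of ten: this step lies over the upper end of that span. A small median move, +0.3 kcal/mol: the allowance is what to mind; for a next step of this class computed alike, add the class's median to its barrier at B3LYP/def2-SVP and allow 0.6 kcal/mol either way for the barrier at B3LYP-D3(BJ)/def2-SVP: it held in eight of ten or more of these steps. Taken as it is, this step's barrier at B3LYP/def2-SVP misses the one at B3LYP-D3(BJ)/def2-SVP by 0.9 kcal/mol; adding the median gives 37.0 kcal/mol and leaves 0.6 kcal/mol: within the allowance; the allowance is the longer of the span's two sides from the median, so a step beyond the end nearer the median can still lie within the allowance. This step is one of the 155 steps counted.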